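In the step `C[CH:3]([CH:1]=[O:8])/[CH:9]=N\N>>C/[CH:3]=[CH:1]/[O:8]/[CH:9]=N\N`, the carbon C3 carries a methyl group, one hydrogen, a formyl group and a hydrazone group. By its class are meant the steps of two public data sets, computed anew, that share its pattern of bonds formed, broken and changed in order between the same elements. The formyl group consists of C1, which bears one hydrogen, doubly bonded to O8. The hydrazone group consists of C9, which also bears one hydrogen, doubly bonded to a nitrogen atom. That nitrogen carries a terminal amino group, drawn on the same side of the carbon-nitrogen double bond as C3. The reactant `C[CH:3]([CH:1]=[O:8])/[CH:9]=N\N` is therefore an aldehyde with the hydrazone carbon attached directly to the carbon next to the carbonyl group. C3 has four different groups on it, and the drawing gives it no configuration. The hydrazone group migrates from carbon to oxygen: C9-C3 breaks and C9-O8 forms. C1-C3 rises to a double bond, and C1-O8 drops to a single bond. No bond to a hydrogen, to the methyl carbon or to a nitrogen atom changes. At the saddle point, C1, C3, O8 and C9 form a ring of four atoms. In the product `C/[CH:3]=[CH:1]/[O:8]/[CH:9]=N\N`, O8 is an ether oxygen linking C1 to C9, and the new double bond joins C1 and C3. C3 now bears the methyl group and one hydrogen, C1 bears one hydrogen and O8, and the methyl group and O8 are drawn on opposite sides of that double bond. C9 now bears O8, and the amino group is drawn on the same side of the carbon-nitrogen double bond as O8. Counted from the minimum at the reactant end of the path: electronic energies, gas phase, geometries from B3LYP-D3(BJ)/def2-SVP throughout. 69.3 kcal/mol at B3LYP/def2-SVP, 69.9 kcal/mol at B3LYP-D3(BJ)/def2-SVP: this step's barrier moves by +0.6 kcal/mol between the two. Among the 241 steps of its class computed alike the median move is +0.3 kcal/mol; between -0.4 kcal/mol and +0.7 kcal/mol lie eight of ten: this step lies inside that span. Between B3LYP/def2-SVP and B3LYP-D3(BJ)/def2-SVP the class's median move is small, +0.3 kcal/mol: on a next step of this class computed alike it is the allowance that counts: 0.7 kcal/mol around the barrier at B3LYP/def2-SVP with the median added, as in eight of ten or more of these steps. For this step the sum is 69.6 kcal/mol and the barrier at B3LYP-D3(BJ)/def2-SVP 69.9 kcal/mol: 0.3 kcal/mol apart, within the allowance; taken as it is, the barrier at B3LYP/def2-SVP misses that at B3LYP-D3(BJ)/def2-SVP by 0.6 kcal/mol; this step is one of the 241 steps counted.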